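`CCCc1ccc(-[n:9]2[n:6][n:8][c:4](C)[n:3]2)cc1`

Reading the drawing: N9 carries the aryl group, a benzene ring with a propyl chain para to the bond to N9, and C4 carries a methyl group. N6, N8 and N3 bear no substituent. The molecule is `CCCc1ccc(-n2nnc(C)n2)cc1`, a tetrazole, and with its atoms labelled it is `CCCc1ccc(-[n:9]2[n:6][n:8][c:4](C)[n:3]2)cc1`. Its ring has five atoms, four nitrogens and one carbon. Going round the ring from the aryl-bearing nitrogen, the order is N9, N6, N8, C4, N3, and back to N9. So N3 stands between the two substituted ring atoms on one side, and the pair N6 and N8 stands between them on the other.

The whole step, labels included, is `CCCc1ccc(-[n:9]2[n:6][n:8][c:4](C)[n:3]2)cc1>>CCCc1ccc([N-:9][N+:3]#[C:4]C)cc1.[N:6]#[N:8]`. One molecule goes in and two come out. Two ring bonds break, C4-N8 and N9-N6, and that cuts the pair N6 and N8 out of the ring as `N#N`, dinitrogen, drawn with a triple bond between its two atoms.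

What remains of the ring is an open chain of three atoms, N9, N3 and C4: the nitrile imine `CC#[N+][N-]c1ccc(CCC)cc1`, labelled `CCCc1ccc([N-:9][N+:3]#[C:4]C)cc1`. As drawn, N3 and C4 are joined by a triple bond, N3 has a formal positive charge, and N9 has a formal negative charge. N9 stays bonded to N3 throughout.

Now the groups. The aryl group stays on N9, which is the negatively charged end of the chain in the product. The methyl group stays on C4, at the opposite end. The propyl chain sits where it did, para on the benzene ring, well away from the atoms that change their bonds.

For this reaction's class there is a card, counted over 39 reactions that we computed ourselves; as drawn, each is a loss of dinitrogen from a 2,5-disubstituted tetrazole to a nitrile imine, and each has a path that joins its two ends; all of them have an acceptor group, an alkyl group or a substituted alkyl group as their varied group; this reaction, of which the same holds, is not among them. The level is ωB97M-V/def2-TZVP//B3LYP-D3(BJ)/def2-SVP in the gas phase, the energies are electronic, and a barrier counts from the minimum at the reactant end of the path. The card's median barrier, 51.5 kcal/mol, serves as the estimate for this reaction; eight of ten of the card's barriers lie between 45.7 kcal/mol and 52.9 kcal/mol. With each member left out in turn, the median of the others misses its barrier by 2.3 kcal/mol on the mean and comes within two kcal/mol for 79% of them. Computed for this reaction itself, the barrier is 47.4 kcal/mol. Against the card's middle eight tenths this barrier lies inside the span. The estimate came out 4.1 kcal/mol too high, a miss larger than the card's mean error of 2.3 kcal/mol. At the saddle point, C4-N8: between 1.78 Å and 1.83 Å in eight of ten of the card's reactions, 1.81 Å in their median, which is the estimate, 1.78 Å in the calculation, 0.03 Å apart; N9-N6: between 2.13 Å and 2.26 Å in eight of ten of the card's reactions, 2.16 Å in their median, which is the estimate, 2.19 Å in the calculation, 0.03 Å apart. By how far its bonds have changed, this is a late transition state.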